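`[CH2:6]=[CH:2][CH:4]=[O:9].C1CO[CH:5]=[CH:3]C1>>C1CO[C@H:5]2[O:9][CH:4]=[CH:2][CH2:6][C@H:3]2C1`

`FC(F)(F)[C:4]([CH:2]=[CH2:6])=[O:9].C1CO[CH:5]=[CH:3]C1>>FC(F)(F)[C:4]1=[CH:2][CH2:6][C@H:3]2CCCO[C@H:5]2[O:9]1`

The two reactions shown share their class: either one, taken from left to right as drawn, is a hetero-Diels-Alder reaction of a heterodiene with an alkene.

The formyl member and the trifluoroacetyl member start from one and the same alkene: a six-membered ring with one oxygen in it, with its double bond between C3 and C5 and that ring oxygen on C5. Beside it on the left-hand side of each reaction stands the heterodiene, an open chain of C6, C2, C4 and O9, with double bonds at C6-C2 and C4-O9. On the right-hand side of each stands a single product of two rings that share the C3-C5 bond. Both members draw the same changes. Two bonds form, C6-C3 and O9-C5, and they close a new six-membered ring of O9, C4, C2, C6, C3 and C5. C6-C2, C4-O9 and C3-C5 each drop to a single bond, and C2-C4 rises to a double bond. The one group that is changed sits on C4: a hydrogen in the formyl member, a trifluoromethyl group in the trifluoroacetyl member. C4 is itself an atom whose bonds change. On the left-hand side the group stands on the carbonyl carbon of the chain; on the right-hand side it stands on the ring carbon between O9 and C2.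

What is compared throughout is the electronic reaction energy at B3LYP-D3(BJ)/def2-SVP; lower means further towards the negative; at 1.0 kcal/mol or less apart, two reaction energies are too close to call; in the solvent model no structure is relaxed again: reactants and products stand as optimised in the gas phase; a reaction energy is, for both members, the difference between the separate, relaxed molecules of the two sides, left-hand side subtracted from right-hand side.

In the gas phase, -33.6 kcal/mol is computed as the reaction energy of the formyl member, -37.4 kcal/mol as that of the trifluoroacetyl member: a difference of 3.8 kcal/mol, and the trifluoroacetyl member lies lower.

The reaction energies in a conductor-like polarizable continuum model of toluene are -32.0 kcal/mol (the formyl member) and -36.5 kcal/mol (the trifluoroacetyl member): the trifluoroacetyl member is lower in reaction energy by 4.5 kcal/mol.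

On paper, the trifluoroacetyl member's reaction forwards and the formyl member's backwards add up to an exchange, whose energy is the trifluoroacetyl member's reaction energy less the formyl member's.

The formyl member's reaction energy shifts by +1.6 kcal/mol between the gas phase and the conductor-like model of toluene; the trifluoroacetyl member's shifts by +0.9 kcal/mol; with its sign, the difference is -3.8 kcal/mol before and -4.5 kcal/mol after the change, 0.7 kcal/mol apart.

The count for this class covers 112 pairs built from 141 reactions: the median sizes are 1.4 kcal/mol for the shift of a reaction energy and 0.3 kcal/mol for the change of a difference; in eight pairs out of ten the change stays at 0.7 kcal/mol or less; of 76 pairs with a lower member in the gas phase, that member is still the lower in the conductor-like model of toluene in 74, the other one in none, and the call is too close in 2; this pair is part of that count.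

In the case of one more pair from this class, estimate the difference in the conductor-like model of toluene by the one in the gas phase; eight times out of ten the two lie within 0.7 kcal/mol; the lower member stays the lower in 74 of 76 pairs that can be ranked; the 0.3 kcal/mol of a difference compares with 1.4 kcal/mol for a reaction energy on its own: at least double; the counts compare one setting with the other and give no verdict on the continuum model.

Carried over unchanged, this pair's difference would be off by 0.7 kcal/mol, within the 0.7 kcal/mol allowed; the trifluoroacetyl member stays the lower member, in the gas phase and in the conductor-like model of toluene.

How often such an estimate holds was counted on some computed cases of the class; for further cases it may hold less often.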